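`C[S:9][O:4][CH2:8][C:5]#[C:3]C1CCC1`

Before any energy, I look at what hangs on the reacting atoms. The sulfur S9 carries a methyl group and is bonded to O4, and O4 sits on the methylene carbon C8. C8 is joined to the alkyne carbon C5, and the other alkyne carbon, C3, bears the cyclobutane ring. The whole change, as drawn, is `C[S:9][O:4][CH2:8][C:5]#[C:3]C1CCC1>>C[S@:9](=[O:4])[C:3](C1CCC1)=[C:5]=[CH2:8]`. Reading across, C3-S9 forms and C8-O4 breaks. C5-C8 rises to a double bond, O4-S9 rises to a double bond, and C3-C5, triple on the left, is drawn double on the right. The cyclobutane ring and the methyl group on sulfur come through unchanged. As drawn, from left to right, this step is a [2,3]-sigmatropic rearrangement of a propargylic sulfenate to an allenyl sulfoxide. At the saddle point the reacting atoms form a ring of five atoms.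

The saddle point and the minima on both sides were optimised at B3LYP-D3(BJ)/def2-SVP, and every other level here is a single point on those geometries. Anyone planning to use this step wants plain answers. How high is the barrier at each level? How far does the number move from one level to the next? And where does the product end up against the reactant?

Unless something else is named, barriers are counted from the reactant at its lowest located minimum and given in electronic energy, in the gas phase, at B3LYP-D3(BJ)/def2-SVP. I take the shifts first, one functional at a time, and begin with the same functional on another basis set. In electronic energy in the gas phase, the change from B3LYP-D3(BJ)/def2-SVP to B3LYP-D3(BJ)/def2-TZVP//B3LYP-D3(BJ)/def2-SVP lowers the barrier, counted from the reactant at its lowest located minimum, by 6.0 kcal/mol. A different functional comes next, with two basis sets in turn. In electronic energy in the gas phase, the change from B3LYP-D3(BJ)/def2-SVP to M06-2X/6-31G(d)//B3LYP-D3(BJ)/def2-SVP raises the barrier, counted from the reactant at its lowest located minimum, by 7.3 kcal/mol. Now the same functional with its other basis set. In electronic energy in the gas phase, the change from B3LYP-D3(BJ)/def2-SVP to M06-2X/def2-TZVP//B3LYP-D3(BJ)/def2-SVP raises the barrier, counted from the reactant at its lowest located minimum, by 3.2 kcal/mol. One more functional remains. In electronic energy in the gas phase, the change from B3LYP-D3(BJ)/def2-SVP to ωB97X-D/def2-TZVP//B3LYP-D3(BJ)/def2-SVP moves the barrier, counted from the reactant at its lowest located minimum, by 0.8 kcal/mol: the two values count as about the same.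

So what are the barriers themselves? With the saddle point and the minima on both sides kept as optimised at B3LYP-D3(BJ)/def2-SVP, the barrier in electronic energy above the reactant at its lowest located minimum in the gas phase comes to 22.1 kcal/mol at B3LYP-D3(BJ)/def2-SVP, 16.1 kcal/mol at B3LYP-D3(BJ)/def2-TZVP, 29.4 kcal/mol at M06-2X/6-31G(d), 25.3 kcal/mol at M06-2X/def2-TZVP and 22.9 kcal/mol at ωB97X-D/def2-TZVP.

Now the two ends of the step, in the same order. The calculation gives a reaction energy of 5.0 kcal/mol in electronic energy between the reactant and the product, each at its lowest located minimum at B3LYP-D3(BJ)/def2-SVP in the gas phase. Next stands a reaction energy of -6.7 kcal/mol in electronic energy between the reactant and the product, each at its lowest located minimum at B3LYP-D3(BJ)/def2-TZVP//B3LYP-D3(BJ)/def2-SVP in the gas phase. Then comes a reaction energy of 8.8 kcal/mol in electronic energy between the reactant and the product, each at its lowest located minimum at M06-2X/6-31G(d)//B3LYP-D3(BJ)/def2-SVP in the gas phase. The following entry is a reaction energy of -0.1 kcal/mol in electronic energy between the reactant and the product, each at its lowest located minimum at M06-2X/def2-TZVP//B3LYP-D3(BJ)/def2-SVP in the gas phase. Last comes a reaction energy of -4.8 kcal/mol in electronic energy between the reactant and the product, each at its lowest located minimum at ωB97X-D/def2-TZVP//B3LYP-D3(BJ)/def2-SVP in the gas phase.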